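`C1CC1[N+:2](=[CH2:4])[O-:7].C[C:9](CO)=[CH2:1]>>C[C@:9]1(CO)[CH2:4][N:2](C2CC2)[O:7][CH2:1]1`

`C1CC1[N+:2](=[CH2:4])[O-:7].C[C:9](C(F)(F)F)=[CH2:1]>>C[C@:9]1(C(F)(F)F)[CH2:4][N:2](C2CC2)[O:7][CH2:1]1`

One class holds both reactions shown: taken from left to right as drawn, either one is a 1,3-dipolar cycloaddition of a nitrone to an alkene.

Both reactions start from one and the same nitrone, with a cyclopropyl group on N2, a methylene end at C4 and the oxygen O7; N2 carries a formal plus charge and O7 a formal minus charge. On the left-hand side of the hydroxymethyl member, this nitrone stands beside an alkene whose C9 carries a methyl group and a hydroxymethyl group, with C1 as its methylene end. On the left-hand side of the trifluoromethyl member, the alkene has a trifluoromethyl group on C9 in that place. Each right-hand side is one molecule with no formal charges: a ring of five atoms, running C9, C4, N2, O7, C1 and back to C9. That side has two new bonds in both members, C4-C9 and O7-C1. No link between two atoms is gone. C4-N2 drops to a single bond, and C9-C1 drops to a single bond. The one group changed from member to member is the hydroxymethyl or trifluoromethyl group. It sits directly on C9, an atom whose bonds change: an alkene carbon on the left-hand side, a ring carbon bonded to C1 and C4 on the right-hand side.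

A difference of 1.0 kcal/mol or less is too close to call; above that, the lower reaction energy is the more negative or less positive one; gas phase and electronic energy are common to the four reaction energies; a reaction energy is, for both members, the difference between the separate, relaxed molecules of the two sides, left-hand side subtracted from right-hand side; reactants and products keep the structures optimised at B3LYP-D3(BJ)/def2-SVP, at whichever level their energy is computed. The hydroxymethyl member has a reaction energy of -25.4 kcal/mol at B3LYP/def2-SVP, the trifluoromethyl member one of -24.0 kcal/mol; the difference comes to 1.4 kcal/mol, and the lower value belongs to the hydroxymethyl member. Taken at B3LYP-D3(BJ)/def2-SVP, the reaction energy is -32.6 kcal/mol in the hydroxymethyl member's case and -31.2 kcal/mol in the trifluoromethyl member's; the difference comes to 1.4 kcal/mol, and the lower value belongs to the hydroxymethyl member. Subtracting the hydroxymethyl member's reaction energy from the trifluoromethyl member's gives the energy of a formal exchange: the trifluoromethyl member's reaction forwards, the hydroxymethyl member's backwards. The hydroxymethyl member's reaction energy shifts by -7.2 kcal/mol between B3LYP/def2-SVP and B3LYP-D3(BJ)/def2-SVP; the trifluoromethyl member's shifts by -7.2 kcal/mol; the difference is +1.4 kcal/mol both times: unchanged to the tenth. In this class, where 542 pairs of 654 reactions are counted, one reaction energy shifts by 7.2 kcal/mol and a pair's difference by 0.6 kcal/mol (median sizes); in eight pairs out of ten the difference changes by 1.2 kcal/mol at most; for the 382 pairs that can be ranked at B3LYP/def2-SVP, the ranking at B3LYP-D3(BJ)/def2-SVP is the same in 344, reversed in 2 and too close to call in 36; this pair was itself counted for the class. In the case of one more pair from this class, estimate the difference at B3LYP-D3(BJ)/def2-SVP by the one at B3LYP/def2-SVP; eight times out of ten the two lie within 1.2 kcal/mol; the ranking is kept in 344 of 382 ranked pairs; for a single reaction energy the median shift is 7.2 kcal/mol: at least twice a difference's 0.6 kcal/mol; the counts compare one setting with the other and give no verdict on either level. In this pair the difference is the same to the tenth at both settings, within the rule's 1.2 kcal/mol; the hydroxymethyl member stays the lower member, at B3LYP/def2-SVP and at B3LYP-D3(BJ)/def2-SVP.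

How often such an estimate holds was counted on some computed cases of the class; for further cases it may hold less often.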